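I start where the forecaster started. It could see the structures, the bonds that change, the level and the medium. It could not see one result of the calculation.

So I read the drawing too: `COC(=O)C[C:7]1=[C:5](C)[CH2:4][S@:3](=O)[O:8][CH2:9]1>>COC(=O)C[C:7]([C:5](C)=[CH2:4])=[CH2:9].O=[S:3]=[O:8]`.

On the left stands one ring of six atoms: C7, C5, C4, S3, O8 and C9. C7 and C5 share the ring's double bond. C5 carries a methyl group. C7 carries a methylene that leads to the ester group. S3 carries a second oxygen besides O8. On the right stand two molecules, and the ring is gone.

Now I commit to the bookkeeping. C4-S3 breaks. C9-O8 breaks. C5-C7 drops to a single bond. C4-C5 rises to a double bond. C7-C9 rises to a double bond. O8-S3 rises to a double bond. Two bonds break, and nothing new joins carbon to carbon.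

The step drawn here, read from left to right, is a retro-hetero-Diels-Alder loss of sulfur dioxide from a sultine to a diene.

Next I follow the forecaster's thinking, one item at a time. The forecaster reasoned that the sultine unit would be a weak link. The forecaster thought that the carbon-sulfur bond would be long and soft. It reasoned that a bond to sulfur would lengthen with ease. The forecaster expected that bond to stretch well beyond its resting length. It reasoned that the carbon-oxygen bond would be polarized toward cleavage and that oxygen would take the electrons. The forecaster expected that bond to stretch less. The forecaster argued that a stable small molecule leaving should put the transition state about midway. The forecaster judged that gentle warming should be enough for this step.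

Now the calculation, and I take the carbon-sulfur bond to begin with. The path opens with C4-S3 at 1.88 Å at the reactant end of the path, and the saddle point has C4-S3 at 2.23 Å at the transition state. The forecast of 2.45 Å for C4-S3 proved 0.22 Å too long.

I move to the carbon-oxygen bond. The same two points have C9-O8 at 1.45 Å at the reactant end of the path and C9-O8 at 2.01 Å at the transition state. The forecast of 2.05 Å for C9-O8 proved 0.04 Å too long, which counts as a hit. But the guess that this bond would stretch less than the carbon-sulfur bond does not hold: it stretches more.

How far have the bonds come at the saddle point? Charges are IAO charges and bond orders are Wiberg bond orders in the IAO basis, at B3LYP-D3(BJ)/def2-SVP. The two breaking bonds show a bond order of 0.44 for C4-S3 at the transition state and a bond order of 0.37 for C9-O8. Along the carbon chain I read a bond order of 1.34 for C4-C5, a bond order of 1.43 for C7-C9 and a bond order of 1.37 for C5-C7. The sulfur fragment has a bond order of 1.12 for O8-S3.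

I want the progress of the two breaking bonds. C4-S3 has made 51% of its change in bond order, and C9-O8 has made 61% of its change in bond order. On average the two breaking bonds stand at 56% of their change in bond order. To that I add a synchronicity of 0.91 at the transition state. The path runs in one stage. The blind forecast that the transition state would be central holds: the transition state is central.

That leaves the energy. What follows is free energy (low modes after Grimme, 1 atm) at ωB97M-V/def2-TZVP on geometries from B3LYP-D3(BJ)/def2-SVP in the gas phase, with each barrier counted from the reactant at its lowest located minimum, wherever nothing else is named. For the whole step the calculation has a reaction energy of -6.2 kcal/mol at ωB97M-V/def2-TZVP//B3LYP-D3(BJ)/def2-SVP in the gas phase, in free energy (low modes after Grimme, 1 atm), between the separate, relaxed molecules of the two sides.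

Does the medium touch the climb? At B3LYP-D3(BJ)/def2-SVP, in electronic energy, the SMD (solvation model based on density) continuum model of acetonitrile in place of the gas phase moves the barrier, counted from the reactant at its lowest located minimum, by 0.9 kcal/mol: the two values count as about the same.

Last comes the height of the climb itself. On the geometries optimised at B3LYP-D3(BJ)/def2-SVP, the saddle point's and those of the minima on both sides, the barrier in free energy (low modes after Grimme, 1 atm) above the reactant at its lowest located minimum in the gas phase comes to 15.7 kcal/mol at B3LYP-D3(BJ)/def2-SVP, 15.4 kcal/mol at B3LYP-D3(BJ)/6-31G(d), 22.0 kcal/mol at PBE0-D3(BJ)/def2-SVP, 19.4 kcal/mol at PBE0-D3(BJ)/def2-TZVP and 21.3 kcal/mol at ωB97M-V/def2-TZVP. The blind forecast of 24.0 kcal/mol for the barrier in free energy (low modes after Grimme, 1 atm) above the reactant at its lowest located minimum at ωB97M-V/def2-TZVP//B3LYP-D3(BJ)/def2-SVP in the gas phase proved 2.7 kcal/mol too high.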